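Question: follow the elimination in `C[Se@@:1](=[O:9])[C@H:8]1C(=O)CCC[CH2:3]1>>C[Se:1][OH:9].O=C1CCC[CH:3]=[CH:8]1` along its computed path and say where the transition state lies, how high the barrier is, and in what order the bonds to the migrating hydrogen change.

Answer. Begin at the reactant end, with `C[Se@@:1](=[O:9])[C@@H:8]1[CH2:3]CCCC1=O` intact. Se1 carries a methyl group and the oxygen O9, and it is bonded to the ring carbon C8. C8 belongs to a six-membered ring and stands next to the carbonyl carbon of the ketone. Its other neighbour in the ring is C3, and C3 carries the hydrogen H3. The products are `C[Se:1][OH:9]` and `O=C1[CH:8]=[CH:3]CCC1`. Reading one side against the other gives the list of changes. H3-O9 forms. H3-C3 breaks. C8-Se1 breaks. C3-C8 rises to a double bond, and Se1-O9 drops to a single bond. The reacting atoms Se1, O9, H3, C3 and C8 make up a ring of five atoms at the transition state.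

Three things are open. Where on the path does the transition state lie? How high is it? Do the two bonds to H3 change one by one or jointly?

Two conventions are needed for what comes next. On the bond orders, the bond orders are of Wiberg's kind, in the IAO basis. On the energies, the level is B3LYP-D3(BJ)/def2-SVP in the gas phase and the energies are given in electronic energy, unless something else is named; a barrier is counted from the minimum at the reactant end of the path.

Now move along the path. The thing to look at on the way up is the position of H3 between its carbon and the oxygen, and beside it the distance from selenium to C8. In the calculation, at 25% of the stretch of the path in which the bonds change the electronic energy at B3LYP-D3(BJ)/def2-SVP in the gas phase is 7.6 kcal/mol above the minimum at the reactant end of the path, with H3-O9 at 1.72 Å (bond order 0.12), H3-C3 at 1.13 Å (0.80), C8-Se1 at 2.42 Å (0.57).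

The next thing to ask is where the top of the path lies. The computed answer is that the transition state comes at 47% of the stretch of the path in which the bonds change. On the character of that point, judged by how far the bond changes have come, the transition state is central. Its height comes out as a 12.1 kcal/mol barrier in electronic energy above the minimum at the reactant end of the path at B3LYP-D3(BJ)/def2-SVP in the gas phase. A single-point energy on the same geometry gives a 20.6 kcal/mol barrier in electronic energy above the minimum at the reactant end of the path at ωB97M-V/def2-TZVP//B3LYP-D3(BJ)/def2-SVP in the gas phase.

Next comes the question of the hydrogen. H3 has one bond to give up and one to make, and both involve the same atom moving across the ring of reacting atoms. For the bond to carbon, H3-C3 is half changed at 49% of the stretch of the path in which the bonds change. For the bond to oxygen, H3-O9 is half changed at 50% of that stretch. As for the sequence, along the path H3-C3 and H3-O9 change together. The bond from C8 to selenium has its own mark on the same scale: C8-Se1 is half changed at 48% of the stretch of the path in which the bonds change. On the overall form of the profile, the path has a single stage.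

What remains is the product end. There the points of interest are whether the former H3 now belongs to O9, how great its distance from C3 has become, and where the selenium fragment stands relative to C8 of the new enone. Close to the end of the stretch, at 96% of the stretch of the path in which the bonds change the electronic energy at B3LYP-D3(BJ)/def2-SVP in the gas phase is 6.0 kcal/mol below the minimum at the reactant end of the path, with H3-O9 at 0.98 Å (bond order 0.81), H3-C3 at 1.94 Å (0.06), C8-Se1 at 2.87 Å (0.07).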